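Student: How high is the barrier when `C[C:1](=[O:5])O` and `C/[CH:4]=[CH:8]/N` close to the four-membered ring of `CC1OC(C)(O)C1N`, and what does the saddle point look like?

Tutor: Let us begin with somebody who saw only the drawn structures and had to guess. The forecaster thought of a thermal closure of a carbonyl group onto an alkene, which it expected to be twisted and uneven in its two new bonds. The forecaster reasoned that the amino group would make C4 the nucleophilic carbon of the alkene, while C1 would be the electrophilic carbon of the acid. The forecaster argued that the strongest pairing of the two partners would therefore go unused, since C8 has to bond to C1 and C4 has to bond to O5. It reasoned that the hydroxyl group on C1 would further dampen the electrophilic character of the carbonyl carbon. From all this the forecaster expected a barrier of the kind that belongs to a difficult four-ring closure. On the geometry, the forecaster expected the carbon-carbon contact to be the tighter of the two, because the carbonyl carbon should still attract the alkene and the oxygen should be a poor acceptor. The forecaster judged that both new bonds would stand near the middle of their change and that the product would lie close to the reactants in energy, so it expected a central transition state.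

Now read the structures yourself. The labelled reaction is `C[C:1](O)=[O:5].C/[CH:4]=[CH:8]/N>>C[C:1]1(O)[O:5][CH:4](C)[CH:8]1N`. Two bonds are new in the product: C1-C8 forms and O5-C4 forms. The double bond C8-C4 drops to a single bond, and the carbonyl bond C1-O5 drops to a single bond. The four reacting atoms make up the ring at the saddle point.

The geometry of that ring comes next. The calculation gives lengths of 1.90 Å for C1-C8 and 2.09 Å for O5-C4 at the transition state. A word on definitions: the charges are IAO charges and the bond orders are of Wiberg's kind, in the IAO basis, at B3LYP-D3(BJ)/def2-SVP on the data set's geometries. In these terms the calculation finds a C1-C8 bond order of 0.49 at the transition state and an O5-C4 bond order of 0.28. On how far each has come: C1-C8 stands at 54% of its change in bond order, and O5-C4 stands at 30% of its change in bond order. For the pair, the two forming bonds have made 42% of their change in bond order on average. The two old double bonds are described by a C8-C4 bond order of 1.22 and a C1-O5 bond order of 1.20. The charges in the ring include a charge of 0.50 e on C1 and a charge of -0.65 e on O5.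

With the geometry in hand we can ask about energy, and here a convention is needed: energies are given in electronic energy at B3LYP-D3/TZVP in the gas phase, unless something else is named, and a barrier is counted from the separate reactants, each as the data set optimised it on its own. The energies are the RGD1 data set's own, at B3LYP-D3/TZVP; the set assigned the saddle point to this reaction with a trained classifier and reports no path followed from it at a DFT level; bond orders and charges are ours, at B3LYP-D3(BJ)/def2-SVP on the data set's geometries. For the closure the calculation gives a barrier of 59.0 kcal/mol in electronic energy at B3LYP-D3/TZVP in the gas phase (above the separate reactants, each as the data set optimised it on its own). For the balance of the two sides it gives a reaction energy of 9.0 kcal/mol in electronic energy at B3LYP-D3/TZVP in the gas phase (between the molecules of the two sides, each as the data set optimised it on its own). At this level, the product lies higher relative to the separate reactants than the forecaster guessed. Opening the ring again faces a 50.0 kcal/mol reverse barrier in electronic energy at B3LYP-D3/TZVP in the gas phase (above the product as the data set optimised it on its own).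

That leaves the guesses, one at a time. On the height of the climb: the blind forecast of 46.0 kcal/mol for the barrier in electronic energy at B3LYP-D3/TZVP in the gas phase (above the separate reactants, each as the data set optimised it on its own) came out 13.0 kcal/mol too low. On the carbon-carbon distance: the blind forecast of 2.05 Å for C1-C8 at the transition state came out 0.15 Å too long, which counts as a hit. On the oxygen-carbon distance: the forecast of 2.20 Å for O5-C4 came out 0.11 Å too long, which counts as a hit. On where the saddle point stands: the blind forecast that the transition state would be central holds: the saddle point is central.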